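Only the structures lay before the forecaster, along with the list of bonds that change, the level, the medium and the question asked; no number of the calculation was in view. The step as drawn is `C[NH:4][C:5](=[O:6])[C:2](=O)C(=O)O>>[O+:6]#[C-:5].C[NH:4][C:2](=O)C(=O)O`. In the reactant `C[NH:4][C:5](=[O:6])[C:2](=O)C(=O)O`, N4 carries a methyl group and a hydrogen and is bonded to the amide carbonyl carbon C5. C5 is bonded to the ketone carbon C2, and C2 also bears the carboxylic acid group. On the product side, C5 and O6 leave as carbon monoxide, `[C-:5]#[O+:6]`, and N4 is bonded to C2 in `C[NH:4][C:2](=O)C(=O)O`. In this one step N4-C2 forms, while C2-C5 and N4-C5 break.

The forecaster pictured N4 sliding from C5 onto C2 as C5 departed with O6. It expected N4 to bridge C2 and C5 in a three-centre arrangement. The forecaster reasoned that the lone pair on N4 would make this feasible. That lone pair could still feed the emerging carbon monoxide fragment while N4 began to bond to C2. The methyl group should slightly raise the donor ability of the lone pair. The forecaster argued that the ketone oxygen and the carboxylic acid group would pull electron density from C2 and make it receptive to the nitrogen. It still judged that breaking a carbon-carbon bond and an amide carbon-nitrogen bond in one step would be intrinsically costly through so tight a geometry. Carbon monoxide should recover its stability only once the fragment was nearly free. At the transition state C2-C5 should be elongated but not yet severed, and N4-C2 should be a little shorter than that. The forecaster expected the nitrogen to sit roughly midway between its old and new carbon partners. Bond breaking and bond forming should be comparably advanced, so the transition state should be central along the path.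

How high is the climb? What follows is electronic energy at M06-2X/def2-TZVP on geometries from B3LYP-D3(BJ)/def2-SVP in the gas phase wherever nothing else is named, with each barrier counted from the minimum at the reactant end of the path. The saddle point has a single imaginary frequency of 524i cm-1, and the path has a single stage. With the saddle point and the minima on both sides kept as optimised at B3LYP-D3(BJ)/def2-SVP, the barrier in electronic energy above the minimum at the reactant end of the path in the gas phase comes to 57.8 kcal/mol at B3LYP-D3(BJ)/def2-SVP, 56.6 kcal/mol at ωB97M-V/def2-TZVP and 56.4 kcal/mol at M06-2X/def2-TZVP. The blind forecast of 56.0 kcal/mol for the barrier in electronic energy above the minimum at the reactant end of the path at M06-2X/def2-TZVP//B3LYP-D3(BJ)/def2-SVP in the gas phase lies 0.4 kcal/mol under the calculated value and counts as a hit. Overall the step has a reaction energy in electronic energy between the minima at the two ends of the path at M06-2X/def2-TZVP//B3LYP-D3(BJ)/def2-SVP in the gas phase that comes to -7.2 kcal/mol.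

Next comes the geometry of the saddle point, where N4, C2 and C5 form a ring of three atoms and C5-O6 lies outside it. For the new bond the calculation has N4-C2 measuring 1.36 Å at the product end of the path and N4-C2 measuring 1.59 Å at the transition state. The forecast of 1.90 Å for N4-C2 is 0.31 Å longer than the calculated value. The carbon-carbon bond that breaks starts from C2-C5 measuring 1.56 Å at the reactant end of the path and reaches C2-C5 measuring 1.66 Å at the transition state. The forecast of 2.00 Å for C2-C5 is 0.34 Å longer than the calculated value. The amide bond that breaks goes from N4-C5 measuring 1.36 Å at the reactant end of the path to N4-C5 measuring 1.76 Å at the transition state.

How far have these bonds come? By bond order is meant the Wiberg bond order in the IAO basis, by charge the IAO charge, at B3LYP-D3(BJ)/def2-SVP. The optimised saddle point carries a bond order of 0.71 for N4-C2 at the transition state, a bond order of 0.67 for C2-C5 and a bond order of 0.57 for N4-C5. For the two bonds that break, the bond order of N4-C5 at the transition state, 0.57, is smaller than that of C2-C5, 0.67. The carbon-oxygen bond of the departing unit shows a bond order of 2.12 for C5-O6 at the transition state. N4-C2 has covered 57% of the way to its product bond order, while C2-C5 has covered 25% of the way to its product bond order. N4-C5 has covered 55% of the way to its product bond order. At the transition state, C2-C5 is less advanced than N4-C2, and at the transition state, N4-C5 is further along than C2-C5. The forecast of comparably advanced breaking and forming fits N4-C5, but C2-C5 lags further behind the new bond than the forecaster expected. Turning to the motion across the saddle point, N4-C5 makes up 58% of the stretching of the three forming and breaking bonds in the imaginary mode, C2-C5 makes up 29% of the stretching of the three forming and breaking bonds in the imaginary mode, and N4-C2 makes up 14% of the stretching of the three forming and breaking bonds in the imaginary mode. The structure has a synchronicity of 0.77 at the transition state. The three forming and breaking bonds have made 46% of their change in bond order on average at the transition state. On the place of the saddle point along the path, the blind forecast that the transition state would be central holds: the transition state is central.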